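The forecaster could see the two drawn reactants, the drawn product and the list of bonds that change; it could see no energy, no length and no bond order from the calculation. To name the molecules, partner A is `[NH2:9][CH:8]1C[CH2:1]1`, which bears C1, H9, C8 and N9, and partner B is `[CH2:7]=[NH:4]`, which bears N4 and C7. In partner A an amino group hangs on a ring of three carbon atoms, and partner B is a carbon-nitrogen double bond with hydrogen atoms only. The drawn product is an open chain with an imine at one end and a primary amine at the other. C7-C1 forms and N4-H9 forms, while C1-C8 breaks and N9-H9 breaks. In addition C8-N9 rises to a double bond and C7-N4 drops to a single bond. The reacting atoms N9, C8, C1, C7, N4 and H9 form a ring of six atoms at the saddle point.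

From these structures the forecaster reasoned that the lone pair on N9 pushes into the ring bond and that C1 then attacks C7 as a nucleophilic carbon while H9 passes from one nitrogen to the other. For the barrier, the forecaster argued that a ring bond should be a poorer source of electrons than a true enamine double bond. It reasoned further that the cyclic array would be rigid and that partner B would be only moderately activated, so a high climb was expected for a step between two molecules. The breaking ring bond was expected to be stretched yet still partly intact at the saddle point, since the forecaster thought that the growing carbon-carbon bond would stabilise the charge developing on C1. The hydrogen was expected to stand about midway between the two nitrogen atoms. On the position of the saddle point, the forecaster reasoned that the energy released would pull it toward the reactants, while the ring bond would resist opening soon. With all changes expected to be partial and balanced, the forecaster concluded that the transition state would be central.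

The geometry comes next. The ring bond starts with C1-C8 at 1.52 Å at the reactant end of the path, and the optimised saddle point has C1-C8 at 2.09 Å at the transition state. The forecast of 2.00 Å for C1-C8 was 0.09 Å too short, which counts as a hit. The new carbon-carbon contact appears there as C7-C1 at 2.28 Å. The hydrogen is located by two lengths: the calculation finds N9-H9 at 1.11 Å and N4-H9 at 1.56 Å. As to the distance between hydrogen and the accepting nitrogen, the forecast of 1.32 Å for N4-H9 was 0.24 Å too short.

The energy of the step needs a convention: what follows is electronic energy at M06-2X/def2-TZVP on geometries from B3LYP-D3(BJ)/def2-SVP in the gas phase wherever nothing else is named, with each barrier counted from the complex of the two partners. The saddle point then stands as a barrier of 48.1 kcal/mol in electronic energy above the complex of the two partners at M06-2X/def2-TZVP//B3LYP-D3(BJ)/def2-SVP in the gas phase. On the height of this climb, the blind forecast of 38.0 kcal/mol for the barrier in electronic energy above the complex of the two partners at M06-2X/def2-TZVP//B3LYP-D3(BJ)/def2-SVP in the gas phase was 10.1 kcal/mol too low. The other end of the path is reached with a reaction energy in electronic energy between the minima at the two ends of the path at M06-2X/def2-TZVP//B3LYP-D3(BJ)/def2-SVP in the gas phase that comes to -30.2 kcal/mol.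

How far each bond has come is a matter of bond orders, and by bond order is meant the Wiberg bond order in the IAO basis, by charge the IAO charge, at B3LYP-D3(BJ)/def2-SVP. For the ring bond, C1-C8 has covered 63% of the way to its product bond order at the transition state, and for the new carbon-carbon bond, C7-C1 has covered 37% of the way to its product bond order. For the hydrogen transfer, N9-H9 has covered 27% of the way to its product bond order, and N4-H9 has covered 24% of the way to its product bond order. Over the whole set, the four forming and breaking bonds have made 38% of their change in bond order on average. Regarding the place of the saddle point on the path, the blind forecast that the transition state would be central does not hold: the transition state is early.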